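`[N-:7]=[N+:2]=[O:3].C[C:9](CC#N)=[CH2:5]>>C[C@:9]1(CC#N)[N:7]=[N:2][O:3][CH2:5]1`

`[N-:7]=[N+:2]=[O:3].COC(OC)[C:9](C)=[CH2:5]>>COC(OC)[C@:9]1(C)[N:7]=[N:2][O:3][CH2:5]1`

Read from left to right, both reactions drawn here are of one class: each is a 1,3-dipolar cycloaddition of nitrous oxide to an alkene.

One group is changed between the two structures: the cyanomethyl member carries a cyanomethyl group on C9, and the dimethoxymethyl member carries a dimethoxymethyl group on that same carbon. The cyanomethyl group is a methylene carbon bearing a cyano group; the dimethoxymethyl group is a single carbon bearing one hydrogen and two methoxy groups. Everything else is shared. In both members the alkene has C9 doubly bonded to the methylene end C5, and C9 also bears a methyl group. The other partner is nitrous oxide, a chain of three atoms, N7, N2 and O3, with N2 in the middle, a formal positive charge on N2 and a formal negative charge on N7.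

Two new bonds are drawn: O3-C5 forms at the oxygen end of the chain, and N7-C9 forms at the nitrogen end. C5-C9 drops to a single bond, and O3-N2 drops to a single bond; no bond is drawn as breaking outright. The changed group sits directly on C9, an atom that takes on a new bond. Each product is a five-membered ring running C9, N7, N2, O3, C5 and back to C9, with a double bond between the two nitrogens. In the ring C9 keeps its methyl group and the changed group, with N7 and C5 as its ring neighbours.

The energies in both media rest on the geometries optimised in the gas phase; gaps of 1.0 kcal/mol or less are left uncalled; the kind of energy and the level stay the same throughout: electronic energy, at B3LYP-D3(BJ)/def2-SVP; the two barriers have the same kind of zero: the separated molecules.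

In the gas phase the calculation gives 25.1 kcal/mol for the cyanomethyl member and 22.8 kcal/mol for the dimethoxymethyl member; the gap is 2.3 kcal/mol, and the lower barrier is the dimethoxymethyl member's.

The barriers in a conductor-like polarizable continuum model of acetonitrile are 25.6 kcal/mol for the cyanomethyl member and 23.4 kcal/mol for the dimethoxymethyl member: the dimethoxymethyl member has the lower barrier, by 2.2 kcal/mol.

Going from the gas phase to the conductor-like model of acetonitrile, the barrier of the cyanomethyl member moves by +0.5 kcal/mol, that of the dimethoxymethyl member by +0.6 kcal/mol; with its sign, as the dimethoxymethyl member's barrier less the cyanomethyl member's, the gap reads -2.3 kcal/mol and then -2.2 kcal/mol: a move of 0.1 kcal/mol.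

Over 214 counted pairs, made of 201 reactions of this class, the sizes of the moves have these medians: 0.4 kcal/mol for a barrier, 0.5 kcal/mol for a gap; for eight of ten gaps the move is 1.0 kcal/mol or less; the order that is called in the gas phase, in 120 pairs, stands in the conductor-like model of acetonitrile in 108, is turned round in none and is too close to call in 12; the count takes in this pair too.

As for a further pair of this class, the gap in the conductor-like model of acetonitrile is usually found within 1.0 kcal/mol of the gap in the gas phase; the barriers themselves move no further in this class: 0.4 kcal/mol in the median against 0.5 kcal/mol; the 1.0 kcal/mol comes from the spread of the gaps' moves and says nothing of the error of the continuum model.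

The gap of this pair moves by 0.1 kcal/mol, which lies within the 1.0 kcal/mol that covers eight cases of ten; the pair's order holds: the dimethoxymethyl member has the lower barrier in the gas phase and in the conductor-like model of acetonitrile.

How often such an estimate holds was counted on some computed cases of the class; for further cases it may hold less often.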